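Question: which bonds change when these two molecules react, and how high is the barrier of the step?

In `O=[N+]([O-])c1ccc([C:4]#[N+:6][CH2-:5])cc1`, C4 bears a benzene ring, and a nitro group stands para to C4 on that ring. From C4 the chain runs through N6, which carries a formal positive charge, to the methylene end C5, which carries a formal negative charge and two hydrogens. In `c1cc([C:7]#[CH:1])co1`, C1 is the terminal carbon of the alkyne and bears one hydrogen. Its partner C7 bears a furan ring, attached at a ring carbon with one further carbon between it and the ring oxygen. The product drawn for this pair is `O=[N+]([O-])c1ccc([C:4]2=[N:6][CH2:5][CH:1]=[C:7]2c2ccoc2)cc1`. As drawn, from left to right, this step is a 1,3-dipolar cycloaddition of a nitrile ylide to an alkyne.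

The ylide reacts through its two ends, C4 and C5, and the alkyne through C7 and C1. Two bonds form, both of them carbon-carbon bonds. C4-C7 forms between the carbon bearing the nitrophenyl ring and the carbon bearing the furan ring. C5-C1 forms between the methylene end and the terminal alkyne carbon. C7-C1, a triple bond in the alkyne, is a double bond in the product. The carbon-nitrogen triple bond of the ylide is likewise a double bond in the product. New in the product is a five-membered ring made of C4, N6, C5, C1 and C7. Within it, C4 bears the nitrophenyl ring, C7 bears the furan ring, C1 keeps its hydrogen and C5 keeps its two hydrogens. The formal charges on N6 and C5 are gone, and the nitro group and the furan ring are drawn unchanged.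

B3LYP-D3(BJ)/def2-SVP for energies, geometries and harmonic frequencies alike, ideal gases at 298.15 K and 1 atm each; in this class two molecules meet at the saddle point, and barriers count from the separated molecules. Added here are the changes in zero-point energy and thermal enthalpy and the entropy term, which is minus the temperature times the change in entropy. A correction of +13.8 kcal/mol leads from 3.2 kcal/mol in electronic energy to 17.0 kcal/mol in free energy. Two molecules become one unit at the saddle point, so free motion turns into vibration: the entropy term alone comes to +13.4 kcal/mol. 31 reactions of the class are counted: their median correction is +12.4 kcal/mol, and four of five run from +11.3 kcal/mol to +13.9 kcal/mol; here it lies inside that range. A margin of 1.5 kcal/mol around the electronic barrier plus 12.4 kcal/mol took in at least four in five of these reactions: keep it for a further reaction. Here: 15.6 kcal/mol by the sum, 17.0 kcal/mol by the calculation: 1.4 kcal/mol apart, inside the margin.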